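How high is the barrier of the step below, how long are its forming bonds at the transition state, and what does that transition state look like? The forecaster could see the structures, the bonds that change, the level and the medium, but no number of the calculation.

The step as drawn is `C1CO[B:7]([CH2:2][CH:1]=[CH2:3])O1.N#CC[C:8](CC#N)=[O:6]>>N#CC[C:8](CC#N)([CH2:3][CH:1]=[CH2:2])[O:6][B:7]1OCCO1`. The step drawn here, read from left to right, is an allylboration of a ketone with two like groups, in which the allyl group passes to the carbonyl carbon over a ring of six as boron passes to oxygen, giving a boron alkoxide. Partner A is `[CH2:3]=[CH:1][CH2:2][B:7]1OCCO1`, which bears C1, C2, C3 and B7, and partner B is `N#CC[C:8](=[O:6])CC#N`, which bears O6 and C8.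

In partner A, B7 carries C2, C1 stands between C2 and C3, and C3 is joined to C1 by a double bond. B7 also sits in a five-membered ring with two oxygens. In partner B, O6 is joined to C8 by a double bond, and C8 bears two methylene groups, each carrying a cyano group. C3-C8 and B7-O6 form, and C2-B7 breaks. C1-C2 rises to a double bond. C3-C1 drops to a single bond, and O6-C8 drops to a single bond.

The forecaster reasoned that the two ring oxygens should temper the Lewis acidity of boron, but that the small ring would keep their donation imperfect. The forecaster concluded that boron would remain a reasonable acceptor for the carbonyl oxygen. The forecaster expected the cyano groups to make C8 a better electrophile than the carbonyl carbon of an ordinary ketone. That effect should lower the barrier. The two substituents should still hinder the approach compared with an aldehyde. The forecaster therefore expected a barrier above that of an aldehyde case and below that of an unactivated ketone.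

For the transition state, the forecaster expected B7-O6 to be well advanced because the contact of oxygen with boron should form easily. The forecaster reasoned that C3-C8 would trail because this bond should cost the most to form. C2-B7 was thought to be only stretching. With one bond largely made and the other partly made, the transition state should be central.

Now to the answer. The level is ωB97M-V/def2-TZVP//B3LYP-D3(BJ)/def2-SVP in the gas phase and the energies are given in enthalpy, unless something else is named; a barrier is counted from the complex of the two partners. For this step the calculation gives a barrier in enthalpy above the complex of the two partners at ωB97M-V/def2-TZVP//B3LYP-D3(BJ)/def2-SVP in the gas phase that comes to 15.8 kcal/mol. The blind forecast of 13.5 kcal/mol for the barrier in enthalpy above the complex of the two partners at ωB97M-V/def2-TZVP//B3LYP-D3(BJ)/def2-SVP in the gas phase was 2.3 kcal/mol too low. Across the whole step stands a -31.7 kcal/mol reaction energy in enthalpy between the minima at the two ends of the path at ωB97M-V/def2-TZVP//B3LYP-D3(BJ)/def2-SVP in the gas phase.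

The next question is the geometry of the saddle point. This structure carries a single imaginary frequency of 248i cm-1, and its six reacting atoms form a chair. The optimised structure has C3-C8 at 2.34 Å at the transition state, against C3-C8 at 1.55 Å at the product end of the path. The blind forecast of 2.25 Å for C3-C8 at the transition state was 0.09 Å too short, which counts as a hit. The bond from boron to oxygen stands at B7-O6 at 1.61 Å, against B7-O6 at 1.36 Å at the product end of the path. The blind forecast of 1.65 Å for B7-O6 at the transition state was 0.04 Å too long, which counts as a hit. The bond that breaks shows C2-B7 at 1.57 Å at the reactant end of the path and C2-B7 at 1.69 Å at the transition state.

What does each partner pay to reach this geometry? The electronic distortion energy of partner A at B3LYP-D3(BJ)/def2-SVP in the gas phase, 29.2 kcal/mol, is larger than that of partner B, 10.6 kcal/mol. Against these costs stands an electronic interaction energy of -39.3 kcal/mol between the two distorted partners at the transition state at B3LYP-D3(BJ)/def2-SVP in the gas phase. For the frontier orbitals, the gap from the HOMO of partner B to the LUMO of partner A at B3LYP-D3(BJ)/def2-SVP, 8.8 eV, is larger than the gap from the HOMO of partner A to the LUMO of partner B at B3LYP-D3(BJ)/def2-SVP, 4.7 eV.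

The last question is how far the bonds have come. By bond order is meant the Wiberg bond order in the IAO basis, by charge the IAO charge, at B3LYP-D3(BJ)/def2-SVP. Partner A has taken up 0.04 e of charge at the transition state, and partner B has given up 0.04 e of charge at the transition state. The bond order of C3-C8 at the transition state, 0.26, is smaller than that of B7-O6, 0.62. The bond that breaks has a bond order of 0.73 for C2-B7 at the transition state. Around the ring stand a bond order of 1.18 for C1-C2, a bond order of 1.63 for C3-C1 and a bond order of 1.48 for O6-C8.

Measured against the two ends of the path, C3-C8 has made 27% of its change in bond order, and B7-O6 has made 55% of its change in bond order. For the bond that breaks, C2-B7 has made 24% of its change in bond order. On average the three forming and breaking bonds stand at 35% of their change in bond order. Along the path the bonds change in one stage, with a synchronicity of 0.72 at the transition state. On the position of the saddle point: the blind forecast that the transition state would be central does not hold: the saddle point is early.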